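The nitrone `C1CC1[N+:1](=[CH2:9])[O-:8]` carries two hydrogens on C9 and a cyclopropyl group on N1, which also bears O8. The alkene `C[C:3](C=O)=[CH2:5]` has a methyl group and a formyl group on C3, while C5 is a bare methylene end. As drawn, the step is `C1CC1[N+:1](=[CH2:9])[O-:8].C[C:3](C=O)=[CH2:5]>>C[C@:3]1(C=O)[CH2:9][N:1](C2CC2)[O:8][CH2:5]1`. As drawn, from left to right, this step is a 1,3-dipolar cycloaddition of a nitrone to an alkene. C9-C3 forms and O8-C5 forms. C9-N1 drops to a single bond and C3-C5 drops to a single bond. The product `C[C@@:3]1(C=O)[CH2:5][O:8][N:1](C2CC2)[CH2:9]1` has a five-membered ring of C3, C9, N1, O8 and C5. The saddle point in the calculation is exo, with the formyl group s-trans to the C3-C5 double bond.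

From the structures one would expect the formyl group on C3 to draw electron density from the alkene and lower its empty orbital. That should favour the interaction with the dipole. The forecaster judged that this match would be set against the cost of building a quaternary carbon at C3. For the reaction energy, the forecaster reasoned that two pi bonds would be traded for two sigma bonds. It thought that the lost conjugation of the formyl group would trim the energy released.

For the energies that come next, unless the sentence names something else, read every energy as electronic energy at ωB97M-V/def2-TZVP on geometries from B3LYP-D3(BJ)/def2-SVP in the gas phase and every barrier as measured from the separated molecules. The calculation arrives at a 12.0 kcal/mol barrier at ωB97M-V/def2-TZVP//B3LYP-D3(BJ)/def2-SVP in the gas phase, in electronic energy, above the separated molecules. The blind forecast of 12.5 kcal/mol for the barrier in electronic energy above the separated molecules at ωB97M-V/def2-TZVP//B3LYP-D3(BJ)/def2-SVP in the gas phase turned out 0.5 kcal/mol too high, which counts as a hit.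

Now the kinds of energy. With zero-point energy included, the saddle point stands at a 13.6 kcal/mol barrier at ωB97M-V/def2-TZVP//B3LYP-D3(BJ)/def2-SVP in the gas phase, in electronic energy with zero-point energy, above the separated molecules. The barrier, counted from the separated molecules, rises by 1.6 kcal/mol when electronic energy with zero-point energy takes the place of electronic energy at B3LYP-D3(BJ)/def2-SVP in the gas phase. The enthalpy of activation is the difference in enthalpy between the saddle point and the separated molecules, with zero-point and thermal energy counted in. The step shows a 13.0 kcal/mol barrier at ωB97M-V/def2-TZVP//B3LYP-D3(BJ)/def2-SVP in the gas phase, in enthalpy, above the separated molecules. At the geometry's own level, the barrier, counted from the separated molecules, moves by 1.0 kcal/mol when enthalpy takes the place of electronic energy at B3LYP-D3(BJ)/def2-SVP in the gas phase: the two values count as about the same. Free energy then enters, and the climb comes out as a 26.7 kcal/mol barrier at ωB97M-V/def2-TZVP//B3LYP-D3(BJ)/def2-SVP in the gas phase, in free energy (harmonic, 1 atm), above the separated molecules. A separate treatment of the low modes yields a 27.1 kcal/mol barrier at ωB97M-V/def2-TZVP//B3LYP-D3(BJ)/def2-SVP in the gas phase, in free energy (low modes after Grimme, 1 atm), above the separated molecules. Changing the standard state gives a 24.8 kcal/mol barrier at ωB97M-V/def2-TZVP//B3LYP-D3(BJ)/def2-SVP in the gas phase, in free energy (harmonic, 1 M), above the separated molecules and a 25.2 kcal/mol barrier at ωB97M-V/def2-TZVP//B3LYP-D3(BJ)/def2-SVP in the gas phase, in free energy (low modes after Grimme, 1 M), above the separated molecules.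

The level of theory is the next thing to vary. Keeping the structures of the saddle point and of the minima on both sides as B3LYP-D3(BJ)/def2-SVP gave them, the barrier in electronic energy above the separated molecules in the gas phase is 7.6 kcal/mol at B3LYP-D3(BJ)/def2-SVP, 5.6 kcal/mol at PBE0-D3(BJ)/def2-SVP, 9.4 kcal/mol at PBE0-D3(BJ)/def2-TZVP, 9.0 kcal/mol at ωB97X-D/def2-SVP and 12.0 kcal/mol at ωB97M-V/def2-TZVP. In one comparison, in electronic energy in the gas phase, the change from B3LYP-D3(BJ)/def2-SVP to PBE0-D3(BJ)/def2-SVP//B3LYP-D3(BJ)/def2-SVP lowers the barrier, counted from the separated molecules, by 2.0 kcal/mol. In another, in electronic energy in the gas phase, the change from B3LYP-D3(BJ)/def2-SVP to PBE0-D3(BJ)/def2-TZVP//B3LYP-D3(BJ)/def2-SVP raises the barrier, counted from the separated molecules, by 1.8 kcal/mol. Lastly, in electronic energy in the gas phase, the change from B3LYP-D3(BJ)/def2-SVP to ωB97X-D/def2-SVP//B3LYP-D3(BJ)/def2-SVP raises the barrier, counted from the separated molecules, by 1.4 kcal/mol.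

The path ends with a -19.8 kcal/mol reaction energy at ωB97M-V/def2-TZVP//B3LYP-D3(BJ)/def2-SVP in the gas phase, in electronic energy, between the minima at the two ends of the path. The same minima carry a -13.3 kcal/mol reaction energy at B3LYP-D3(BJ)/def2-SVP in the gas phase, in electronic energy, between the minima at the two ends of the path. The separated molecules yield a -29.2 kcal/mol reaction energy at ωB97M-V/def2-TZVP//B3LYP-D3(BJ)/def2-SVP in the gas phase, in electronic energy, between the separate, relaxed molecules of the two sides. The blind forecast of -31.0 kcal/mol for the reaction energy in electronic energy between the separate, relaxed molecules of the two sides at ωB97M-V/def2-TZVP//B3LYP-D3(BJ)/def2-SVP in the gas phase turned out 1.8 kcal/mol too low, which counts as a hit.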